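I begin with what the forecaster could see: the structures, the bonds that change, the level, the medium and the question asked. Hidden from it was every number of the calculation. I read the same drawing and commit to what it shows. The reaction is `[CH:8]#[N+:1][CH2-:5].CCO[CH:3]=[C:4](C)C>>CCO[C@@H:3]1[CH2:5][N:1]=[CH:8][C:4]1(C)C`. As drawn, from left to right, this step is a 1,3-dipolar cycloaddition of a nitrile ylide to an alkene. Partner A is `[CH:8]#[N+:1][CH2-:5]`, which bears N1, C5 and C8, and partner B is `CCO[CH:3]=[C:4](C)C`, which bears C3 and C4.

Partner A is a chain of three heavy atoms. C8 is joined to N1 by a triple bond as drawn. N1 carries a formal positive charge and C5 a formal negative charge. Partner B has a double bond between C3 and C4. C3 bears the ethoxy group and one hydrogen. C4 bears two methyl groups. Two bonds form, C8-C4 and C5-C3. C4-C3 drops to a single bond. The product is a five-membered ring with a carbon-nitrogen double bond in it and the ethoxy group still attached. That much I can read off the page.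

Now the forecaster's reasoning, in brief. The forecaster reasoned that the ethoxy group would polarize the alkene. It reasoned that C3 would carry partial positive character and that C4 would be the nucleophilic end. The forecaster pictured C5 as the carbanion-like end of partner A. It thought that the two methyl groups on C4 would hinder the approach of C8. The forecaster concluded that C5-C3 should be the shorter forming bond at the transition state and that C8-C4 should be the longer one. The forecaster judged both partners to be electron-rich. It reasoned that this mismatch would push the barrier up. The forecaster argued that the methyl groups on C4 would add to that barrier. The forecaster expected a strongly exothermic step. It concluded that the transition state should be early.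

Now the calculation, one item at a time. I start at the saddle point, the top of the path between the complex and the ring. The structure there has a single imaginary frequency of 471i cm-1. I want to know what that mode moves. Of the stretching of the two forming bonds in the imaginary mode, C8-C4 makes up 56%.

Next I want the lengths, one bond at a time. I take the bond to C4. The optimised structure has C8-C4 at 2.33 Å at the transition state. The forecast of 2.52 Å for C8-C4 came out 0.19 Å too long. Now the bond to C3. The same structure has C5-C3 at 2.50 Å. The forecast of 2.22 Å for C5-C3 came out 0.28 Å too short. For scale I look at the ring. There the calculation has C8-C4 at 1.52 Å at the product end of the path and C5-C3 at 1.55 Å.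

Lengths alone leave one question open: how far have the bonds come? The charges are IAO charges and the bond orders are of Wiberg's kind, in the IAO basis, at B3LYP-D3(BJ)/def2-SVP. The saddle point carries a bond order of 0.26 for C8-C4 at the transition state and a bond order of 0.25 for C5-C3. Two bonds already present in the drawing come with a bond order of 1.54 for C4-C3 and a bond order of 1.41 for N1-C5. The two forming bonds have made 26% of their change in bond order on average. The calculation assigns a synchronicity of 0.98 at the transition state. Along the path the bonds change in one stage. On the position of the saddle point along the path, the blind forecast that the transition state would be early holds: the transition state is early.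

Energies come last. Here the level is ωB97M-V/def2-TZVP//B3LYP-D3(BJ)/def2-SVP in the gas phase, energies are told in electronic energy and a barrier is measured from the complex of the two partners, save where something else is named. The whole step comes with a reaction energy of -67.8 kcal/mol at ωB97M-V/def2-TZVP//B3LYP-D3(BJ)/def2-SVP in the gas phase, in electronic energy, between the minima at the two ends of the path. What does the climb cost each partner? The electronic distortion energy of partner A at B3LYP-D3(BJ)/def2-SVP in the gas phase, 14.1 kcal/mol, is larger than that of partner B, 7.9 kcal/mol. The same geometry brings an electronic interaction energy of -11.4 kcal/mol between the two distorted partners at the transition state at B3LYP-D3(BJ)/def2-SVP in the gas phase. Which pair of orbitals lies closest? The gap from the HOMO of partner B to the LUMO of partner A at B3LYP-D3(BJ)/def2-SVP, 5.2 eV, is smaller than the gap from the HOMO of partner A to the LUMO of partner B at B3LYP-D3(BJ)/def2-SVP, 6.7 eV. One height remains, the barrier itself. Level after level on the same structures (the saddle point and the minima on both sides, from B3LYP-D3(BJ)/def2-SVP), the barrier in electronic energy above the complex of the two partners in the gas phase reads 16.7 kcal/mol at B3LYP-D3(BJ)/def2-SVP, 16.8 kcal/mol at B3LYP-D3(BJ)/def2-TZVP, 16.6 kcal/mol at M06-2X/6-31G(d), 15.5 kcal/mol at PBE0-D3(BJ)/def2-SVP and 17.8 kcal/mol at ωB97M-V/def2-TZVP. The blind forecast of 12.0 kcal/mol for the barrier in electronic energy above the complex of the two partners at ωB97M-V/def2-TZVP//B3LYP-D3(BJ)/def2-SVP in the gas phase came out 5.8 kcal/mol too low.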